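The step is drawn as `C/[N+:8]([CH2-:1])=[CH:2]/C#N.C[C:4]#[C:3]CO>>C[N:8]1[CH2:1][C:4](C)=[C:3](CO)[C@@H:2]1C#N`. One molecule on the left carries both formal charges. N8 bears the positive charge and has three neighbours: a methyl group, the methylene end C1, and C2, to which it is drawn with a double bond. C1 bears the negative charge and holds two hydrogens. C2 holds one hydrogen and a cyano group, whose carbon is the next atom along from C2. The methyl group on N8 therefore stands next to both carbon ends of this molecule. The other molecule has a triple bond between C3 and C4, and neither of these carbons holds a hydrogen. C4 carries a methyl group and C3 a hydroxymethyl group. The hydroxyl oxygen of that group has no label and stands on none of the bonds that change. The step drawn here, read from left to right, is a 1,3-dipolar cycloaddition of an azomethine ylide to an alkyne.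

Two bonds form in the same step. C2-C3 joins the carbon that bears the cyano group to the alkyne carbon that bears the hydroxymethyl group. C1-C4 joins the methylene end to the alkyne carbon that bears the methyl group. No bond breaks, and each of the two molecules stays whole as it joins the other. C3-C4 drops to a double bond and remains between the same two carbons. The product is `C[C:4]1=[C:3](CO)[C@H:2](C#N)[N:8](C)[CH2:1]1`, a five-membered ring of four carbons and one nitrogen, with one carbon-carbon double bond in it. Going round that ring from nitrogen, the atoms run N8, C1, C4, C3, C2 and back to N8. N8 now has single bonds to C1, to C2 and to its methyl group, and the product carries no formal charge. C1 is still a methylene group, now set between N8 and C4. C4 keeps its methyl group and C3 its hydroxymethyl group, so these two substituents stand on neighbouring ring atoms. C2 holds its hydrogen and its cyano group and is bonded to N8 and C3, which gives four different substituents on that carbon, and the product is drawn with one definite configuration there.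

A bond's progress is the share made of its change in Wiberg bond order from end to end of the path; the energies, electronic, in the gas phase, at B3LYP-D3(BJ)/def2-SVP, count from the complex of the two partners. This step's barrier is 7.8 kcal/mol and its reaction energy -65.7 kcal/mol. The saddle point has C2-C3 at 2.53 Å (bond order 0.19) and C1-C4 at 2.31 Å (bond order 0.27). 22%: so far, on the mean, the two forming bonds have come at the saddle point; over 123 steps of the class, computed alike, the median is 21%, and the middle eight tenths run from 15% to 23%: this step lies at the upper edge of that span. Halved at the median of their reaction energies, -67.2 kcal/mol, these steps show a median of 19% at the saddle points of the more downhill half and of 22% in the other half: in this class the bonds have come less far at the saddle points of the more downhill steps; this step is of the less downhill half. Over 87 classes computed alike the classes' saddle points lie at a median of 27% in the most downhill third of the classes, by their median reaction energies (-107.9 kcal/mol to -31.5 kcal/mol), of 39% in the middle third and of 51% in the third at the uphill end (-9.5 kcal/mol to +39.7 kcal/mol); this step's class, at -67.2 kcal/mol, stands in the first third; for related steps textbooks know this direction, the more downhill the earlier the saddle point, as the Hammond postulate.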